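`[H]/[N:8]=[C:1](O)/[C:5](N)=[N:7]\C.[OH2:2]`

Look at the ring of six atoms that the reacting atoms form at the saddle point: N8, C1, C5, N7, O2 and H2. Four of them come from `[H]/[N:8]=[C:1](O)/[C:5](N)=[N:7]\C`, a chain in which N8 is doubly bonded to C1, C1 is singly bonded to C5, and C5 is doubly bonded to N7. C1 carries a hydroxyl group, C5 an amino group and N7 a methyl group. The other two ring atoms belong to the water molecule `[OH2:2]`.

What must happen to reach `C[N:7]([OH:2])/[C:5](N)=[C:1](/O)[NH2:8]`? Read it off the drawings. O2-H2 breaks. N8-H2 forms at one end of the chain, and N7-O2 forms at the other end. Inside the chain, C1-N8 drops to a single bond, C5-C1 rises to a double bond, and N7-C5 drops to a single bond. Water is split across the two nitrogen ends, and the double bonds of the chain are redrawn in the same step.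

Where does the geometry come from? The saddle point and the minima on both sides of it were optimised at B3LYP-D3(BJ)/def2-SVP in the gas phase, and every other level you will meet is a single point on those geometries.

Now the questions. How high is the barrier at the level of the geometries, what does each of the other three levels make of it, and by how much does each differ from the starting value?

You need a convention before any energy: barriers are counted from the separated molecules; unless something else is named they are given in electronic energy, in the gas phase, at B3LYP-D3(BJ)/def2-SVP.

For this splitting of water across the chain, on the geometries optimised at B3LYP-D3(BJ)/def2-SVP, the saddle point's and those of the minima on both sides, the barrier in electronic energy above the separated molecules in the gas phase comes to 41.5 kcal/mol at B3LYP-D3(BJ)/def2-SVP, 45.0 kcal/mol at B3LYP/def2-SVP, 55.6 kcal/mol at M06-2X/def2-TZVP and 53.2 kcal/mol at ωB97M-V/def2-TZVP.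

Then the shifts, level by level in the same order. Start with the closest relative by name: in electronic energy in the gas phase, the change from B3LYP-D3(BJ)/def2-SVP to B3LYP/def2-SVP//B3LYP-D3(BJ)/def2-SVP raises the barrier, counted from the separated molecules, by 3.5 kcal/mol. What about the next level? Here, in electronic energy in the gas phase, the change from B3LYP-D3(BJ)/def2-SVP to M06-2X/def2-TZVP//B3LYP-D3(BJ)/def2-SVP raises the barrier, counted from the separated molecules, by 14.1 kcal/mol. And for the remaining one, in electronic energy in the gas phase, the change from B3LYP-D3(BJ)/def2-SVP to ωB97M-V/def2-TZVP//B3LYP-D3(BJ)/def2-SVP raises the barrier, counted from the separated molecules, by 11.8 kcal/mol.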